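In `c1c2c(cc(c1)C(N1CCC(CC1)N1C(=O)OCc3ccccc13)=O)ccn2C[C@H:1]1CC[CH2:5][N:2]1[C:3](=[O:4])C`, compound P, the carbonyl carbon C3 carries a methyl group and O4, and N2 sits in a saturated five-membered ring whose C1 bears a side chain and whose C5 is a plain methylene. That side chain runs from C1 through a methylene to the indole nitrogen, and from the benzene part of the indole to another amide, whose nitrogen lies in a piperidine ring carrying a cyclic carbamate fused to a benzene ring. In `C(F)(C(F)(F)F)(F)C(F)(F)C(F)(C(F)(F)C(F)(F)[C:8]([F:9])(F)[C:11]([N:10]1[CH2:7]CN(C[CH2:12]1)c1ccccn1)=[O:6])F`, compound Q, the carbonyl carbon C11 carries O6 and C8, the head of a fully fluorinated chain, and N10 sits in a piperazine ring, six-membered, with C7 and C12 as its neighbouring methylenes. The far nitrogen of that ring holds a pyridine ring through the carbon beside the pyridine nitrogen. In each the step is a rotation around the carbon-nitrogen bond in a tertiary amide. Both moving parts join a carbonyl carbon to a nitrogen held in a saturated ring; they differ in ring size, in the group on the carbonyl carbon, a methyl group against a fluorinated carbon, and in the side chain on C1, a feature found in compound P alone. The neural network potential OrbMol v2 produced the energies and structures. Each account here follows the ring carbons around the carbonyl oxygen, then the axis. C1 and C5 of compound P trade places: C1 is on the side of O4 before the turn, C5 after the turn. C3-N2 of compound P goes from 1.36 Å before the turn to 1.45 Å in the transition structure and to 1.36 Å after the turn. The turn of compound Q is followed here in angles as well as in bonds. C7 and C12 of compound Q trade places: C7 is on the side of O6 before the turn, C12 after the turn. C7 and C12 of compound Q are alike in the drawing, so any gap between the ends comes from the shape of the rest. At the transition state C11-N10 of compound Q comes to 1.42 Å; it is 1.35 Å before the turn and 1.35 Å after the turn. OrbMol v2 imitates ωB97M-V with def2-TZVPD. What happens to the ring nitrogen of compound Q along the way? The sum of the three bond angles at N10 of compound Q is 360° before the turn, about 335° at the transition state and 358° after the turn. The dihedral angle O6-C11-N10-C7 of compound Q is about 0° before the turn, 60° in the transition structure and about 160° after the turn, and before the turn the torsion O6-C11-N10-C12 of compound Q is about -175°, at the saddle point -65°, after the turn about 0°. At the transition state C7 and C12 of compound Q straddle the carbonyl plane and lean toward O6. C11-C8 of compound Q turns as well on the way: before the turn the torsion O6-C11-C8-F9 of compound Q is about 115°, at the transition state 114°, after the turn about 40°. The measure is gas-phase electronic energy, from the starting minimum. The computation yields a 20.4 kcal/mol barrier for compound P and a barrier of 15.2 kcal/mol for compound Q. Each barrier comes from one starting conformer only. The step of compound P ends 3.2 kcal/mol above its start, and the step of compound Q ends 1.0 kcal/mol above its start. Each molecule has one located transition state here, and others may exist. The same saddle point leaves 14.2 kcal/mol for the reverse step of compound Q. From compound Q to compound P the barrier goes up by 5.2 kcal/mol. Beside the axis, compound P carries the side chain on C1 and a methyl group on C3, while compound Q carries the fluorinated chain on C11 and the piperazine ring on the nitrogen. These are different molecules, so a gap in barrier need not come from the axis alone.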